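Read the drawing from the alkyne outward. As drawn, `C[C:9]#[N+:3][CH2-:1].C[C:4]#[C:7]c1cccc(C(F)(F)F)c1>>C[C:9]1=[N:3][CH2:1][C:7](c2cccc(C(F)(F)F)c2)=[C:4]1C` puts a methyl group on C4 and a 3-(trifluoromethyl)phenyl ring on C7 of the alkyne, while the other partner has a methyl group on C9 and a bare methylene at C1. Two bonds form: C9-C4 and C1-C7. A five-membered ring closes in the product.

The one change is the ring on C7. The second member carries pentafluorophenyl there, as in `C[C:4]#[C:7]c1c(F)c(F)c(F)c(F)c1F`. The varied group therefore sits directly on an atom that gains a bond. Two of its fluorine atoms stand on the ring carbons next to the one bonded to C7. The other partner and the methyl group on C4 stay as they were.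

The forecaster reasoned that the methylene end C1 would attack C7 and that the empty orbital of the alkyne would control the barrier. The forecaster argued that a trifluoromethyl group in the meta position could not conjugate strongly with the triple bond. The five fluorine atoms should lower that empty orbital considerably more, with the nearest two acting right beside C7. The forecaster concluded that the pentafluorophenyl alkyne would have the lower barrier, and it guessed the size of the gap.

The level is ωB97M-V/def2-TZVP//B3LYP-D3(BJ)/def2-SVP in the gas phase and the energies are given in electronic energy, unless something else is named; a barrier is counted from the complex of the two partners. The blind forecast that the pentafluorophenyl member would have the lower barrier holds: the barrier in electronic energy above the complex of the two partners at ωB97M-V/def2-TZVP//B3LYP-D3(BJ)/def2-SVP in the gas phase for the pentafluorophenyl member, 11.0 kcal/mol, is lower than that for the 3-(trifluoromethyl)phenyl member, 12.7 kcal/mol. On the size of the difference, the blind forecast of 2.5 kcal/mol for the gap by which the pentafluorophenyl member would lie below the other, both barriers taken in electronic energy above the complex of the two partners at ωB97M-V/def2-TZVP//B3LYP-D3(BJ)/def2-SVP in the gas phase, came out 0.8 kcal/mol too large, which counts as a hit. In the calculation, the barrier in electronic energy above the complex of the two partners at ωB97M-V/def2-TZVP//B3LYP-D3(BJ)/def2-SVP in the gas phase of the 3-(trifluoromethyl)phenyl member lies 1.7 kcal/mol above that of the pentafluorophenyl member.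

Now to the transition states. By bond order is meant the Wiberg bond order in the IAO basis, by charge the IAO charge, at B3LYP-D3(BJ)/def2-SVP. The transition state is early in both members.

The ring stands on C7, and C1-C7 is the new bond that touches it. Its partner is C9-C4, at the other end of the alkyne. C9-C4 at the transition state of the 3-(trifluoromethyl)phenyl member, 2.34 Å, is shorter than C1-C7, 2.61 Å. With the fluorinated ring, C9-C4 at the transition state of the pentafluorophenyl member, 2.34 Å, is shorter than C1-C7, 2.64 Å. The two members are about the same in the C9-C4 distance, the C1-C7 distance, the charge on C9, the charge on C1 and the charge on C7, all at the transition state.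

That leaves the alkyne carbon with the methyl group. At this atom, the charge on C4 at the transition state of the 3-(trifluoromethyl)phenyl member, -0.04 e, is more negative than that at the transition state of the pentafluorophenyl member, -0.01 e.

The path ends at the ring products, `CC1=NCC(c2cccc(C(F)(F)F)c2)=C1C` and `CC1=NCC(c2c(F)c(F)c(F)c(F)c2F)=C1C`. For these two, the reaction energy in electronic energy between the minima at the two ends of the path at ωB97M-V/def2-TZVP//B3LYP-D3(BJ)/def2-SVP in the gas phase for the pentafluorophenyl member, -92.6 kcal/mol, is lower than that for the 3-(trifluoromethyl)phenyl member, -91.2 kcal/mol.

One more pair of numbers comes from the method used for the geometries. For comparison, the calculation also gives a barrier for the 3-(trifluoromethyl)phenyl member of 11.2 kcal/mol in electronic energy above the complex of the two partners at B3LYP-D3(BJ)/def2-SVP in the gas phase. Beside it stands a barrier for the pentafluorophenyl member of 9.7 kcal/mol in electronic energy above the complex of the two partners at B3LYP-D3(BJ)/def2-SVP in the gas phase.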